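I begin with what the forecaster could see. It had two structures and the list of bonds that change. It had no number from the calculation. Partner A is `C=[CH2:2]`, which bears C2 and H2, and partner B is `N[NH:4]N`, which bears N4 and H4. I read the drawing. C2-H2 breaks. N4-H4 breaks. H4-H2 forms. N4-C2 forms. The reacting atoms form a ring of four atoms. The double bond of partner A stays a double bond in the product. N4 keeps its two amino groups.

Now the forecaster's reasoning. The forecaster reasoned that the exchange would run with no intermediate. The forecaster argued that the two hydrogens must meet while still partly attached to their atoms. It judged this arrangement to be orbitally unfavorable. It expected strong antibonding overlap while the new carbon-nitrogen bond forms. It reasoned that this overlap would set the barrier. The two amino groups on N4 should make it a somewhat better nucleophile. They should also weaken N4-H4. The forecaster concluded that the barrier should sit slightly below that of a bare amine. The forecaster judged the energy change of the step to be roughly balanced. It inferred a central transition state from that balance. It expected N4-C2 to be still long there and N4-H4 to be stretched. It guessed a figure for the barrier and for both distances.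

Now I turn to the calculation. One convention comes first: unless something else is named, an energy here is an electronic energy at ωB97M-V/def2-TZVP on geometries from B3LYP-D3(BJ)/def2-SVP in the gas phase, and a barrier is counted from the separated molecules. I ask how high the step stands. A first figure for the climb is a 76.2 kcal/mol barrier in electronic energy above the separated molecules at B3LYP-D3(BJ)/def2-SVP in the gas phase. The figure I work with is an 83.6 kcal/mol barrier in electronic energy above the separated molecules at ωB97M-V/def2-TZVP//B3LYP-D3(BJ)/def2-SVP in the gas phase. The blind forecast of 78.0 kcal/mol for the barrier in electronic energy above the separated molecules at ωB97M-V/def2-TZVP//B3LYP-D3(BJ)/def2-SVP in the gas phase was 5.6 kcal/mol too low.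

The step as a whole carries an 8.5 kcal/mol reaction energy in electronic energy between the separate, relaxed molecules of the two sides at ωB97M-V/def2-TZVP//B3LYP-D3(BJ)/def2-SVP in the gas phase. At this level, the step lies uphill of the rough balance that the forecaster expected.

I want to see where the climb goes. Partner A carries an electronic distortion energy of partner A of 89.3 kcal/mol at B3LYP-D3(BJ)/def2-SVP in the gas phase. Partner B carries an electronic distortion energy of partner B of 13.0 kcal/mol at B3LYP-D3(BJ)/def2-SVP in the gas phase. Set against these stands an electronic interaction energy of -26.2 kcal/mol between the two distorted partners at the transition state at B3LYP-D3(BJ)/def2-SVP in the gas phase.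

I look at the frontier orbitals next. The gap from the HOMO of partner A to the LUMO of partner B at B3LYP-D3(BJ)/def2-SVP, 8.8 eV, is larger than the gap from the HOMO of partner B to the LUMO of partner A at B3LYP-D3(BJ)/def2-SVP, 6.5 eV.

Now the atoms themselves. I take the new carbon-nitrogen bond. The optimised saddle point has N4-C2 at 1.51 Å at the transition state. The forecast of 1.95 Å for N4-C2 was 0.44 Å too long. The finished bond comes to N4-C2 at 1.40 Å at the product end of the path.

Then I take N4-H4. The reactant side has N4-H4 at 1.02 Å at the reactant end of the path. The saddle point has N4-H4 at 1.13 Å at the transition state. The forecast of 1.35 Å for N4-H4 was 0.22 Å too long.

Two bonds remain. The breaking one on carbon goes from C2-H2 at 1.09 Å at the reactant end of the path to C2-H2 at 1.72 Å at the transition state. The new pair of hydrogens shows H4-H2 at 1.34 Å, then H4-H2 at 0.77 Å at the product end of the path.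

How far has each bond come? For that I need a scale: by bond order is meant the Wiberg bond order in the IAO basis, by charge the IAO charge, at B3LYP-D3(BJ)/def2-SVP. The forming pair shows N4-C2 with a bond order of 0.88 at the transition state and H4-H2 with a bond order of 0.22. The breaking pair shows C2-H2 with a bond order of 0.34 and N4-H4 with a bond order of 0.59.

I convert these into progress. N4-C2 has covered 80% of the way to its product bond order, and H4-H2 has covered 22% of the way to its product bond order. C2-H2 has covered 64% of the way to its product bond order, and N4-H4 has covered 36% of the way to its product bond order. On average the four forming and breaking bonds stand at 51% of their change in bond order. The blind forecast that the transition state would be central holds: this is a central transition state.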